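Which bonds have to be made and which broken, atom by atom, in `O=C(C(F)(F)F)[C:8]#[N+:4][S-:9].CN(C)C(=O)[C:3]#[N:5]>>CN(C)C(=O)[c:3]1[s:9][n:4][c:8](C(=O)C(F)(F)F)[n:5]1`?

As drawn, from left to right, this step is a 1,3-dipolar cycloaddition of a nitrile sulfide to a cyano group.

Two bonds have to be made, C8-N5 and S9-C3, and neither exists on the reactant side. No bond has to be broken outright. Take the partners one at a time. The molecule `O=C([C:8]#[N+:4][S-:9])C(F)(F)F` is the nitrile sulfide: C8 is triple-bonded to N4, N4 carries a formal positive charge, and S9, the end atom, carries a formal negative charge. C8 also bears a trifluoroacetyl group, attached through its carbonyl carbon. The other molecule, `CN(C)C(=O)[C:3]#[N:5]`, holds the cyano group, with C3 triple-bonded to N5, and C3 bears the carbonyl carbon of a dimethylamide group. The new bond C8-N5 joins the carbon of the nitrile sulfide to the nitrogen of the cyano group, and the new bond S9-C3 joins the sulfur to the cyano carbon. The single product, `CN(C)C(=O)[c:3]1[n:5][c:8](C(=O)C(F)(F)F)[n:4][s:9]1`, contains a five-membered ring of two carbons, two nitrogens and one sulfur, and it carries no formal charges. The ring takes three atoms from the nitrile sulfide, C8, N4 and S9, and two from the cyano group, C3 and N5. The triple bonds C8-N4 and N5-C3 stand in the product as ring bonds, each a double bond when the ring is written with alternating bonds.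

Each reaction energy is the difference between the separate, relaxed molecules of the two sides: what the product side has, less what the reactant side has; in this class two molecules become one; energies, geometries and harmonic frequencies alike come from B3LYP-D3(BJ)/def2-SVP, gas phase. This step's reaction energy is -57.3 kcal/mol in electronic energy and -53.7 kcal/mol with zero-point energy: a correction of +3.6 kcal/mol. Zero-point energy is what vibrations hold even at absolute zero; where two molecules join, part of their translation and rotation turns into new vibrations, which add to the product side's zero-point energy. Leaving the class aside and counting all 22,029 computed steps in which two molecules become one, none larger than 28 non-hydrogen atoms, the median correction is +4.5 kcal/mol, four in five from +3.4 kcal/mol to +5.6 kcal/mol; for a step whose class is not counted, that gives: electronic reaction energy plus 4.5 kcal/mol, margin 1.1 kcal/mol. That count is mostly of cycloadditions, though, and a whole class of any kind can lie outside its margin. +3.7 kcal/mol is the median correction of 61 counted steps of this one class; four in five of them lie from +3.4 kcal/mol to +4.9 kcal/mol; the step told here stands inside that range. The class's rule gives a further step's reaction energy with zero-point energy as its electronic reaction energy plus 3.7 kcal/mol, give or take 1.2 kcal/mol, as far as that range reaches from the median; it is the correction's spread that the margin measures: how accurate the reaction energy is at this level is another matter. Here the rule by the count of molecules yields -52.8 kcal/mol and the calculation -53.7 kcal/mol: a gap of 0.9 kcal/mol, inside that rule's margin of 1.1 kcal/mol. The class's rule yields -57.3 kcal/mol plus 3.7 kcal/mol, that is -53.6 kcal/mol, and leaves 0.1 kcal/mol to the computed -53.7 kcal/mol: inside the class's margin of 1.2 kcal/mol; here the class's rule comes nearer.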